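`C[C@@H:7]1[CH2:4][C:3]([N+](=O)[O-])=[N:2]1>>C/[CH:7]=[N:2]/[C:3]([N+](=O)[O-])=[CH2:4]`

`C[C@@H:7]1[CH2:4][C:3](CC#N)=[N:2]1>>C/[CH:7]=[N:2]/[C:3](CC#N)=[CH2:4]`

The two reactions drawn here belong to one class: read from left to right, each is a four-electron ring opening of a 1-azetine.

Both reactions share one skeleton. Each reactant is a four-membered ring of three carbons and one nitrogen, with a double bond in the ring and a methyl group on the saturated carbon bonded to the nitrogen. Around the ring the atoms run N2, C3, C4, C7: C3 is double-bonded to N2, C4 is a methylene carbon, and C7 carries the methyl group and a hydrogen. In the nitro member and in the cyanomethyl member alike, C4-C7 breaks. No bond forms. C4-C3 rises to a double bond, N2-C7 rises to a double bond, and C3-N2 drops to a single bond. The changed group sits on C3, an atom of both C4-C3 and C3-N2 and a neighbour of C4, one end of the broken bond: a nitro group in the nitro member, a cyanomethyl group in the cyanomethyl member. Each product is an open-chain azadiene with a methylene end at C4 and the methyl group on C7.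

Either member's barrier starts from the reactant at its lowest located minimum; all barriers here are electronic energies in the gas phase; both levels are asked on one set of geometries, optimised at B3LYP-D3(BJ)/def2-SVP; which barrier is the lower is said only for gaps over 1.0 kcal/mol. At B3LYP/def2-SVP the calculation gives 30.5 kcal/mol for the nitro member and 32.3 kcal/mol for the cyanomethyl member; between the two lies a gap of 1.8 kcal/mol, the nitro member being the lower. The nitro member comes to a barrier of 30.4 kcal/mol at B3LYP-D3(BJ)/def2-SVP, the cyanomethyl member to one of 32.1 kcal/mol; between the two lies a gap of 1.7 kcal/mol, the nitro member being the lower. Going from B3LYP/def2-SVP to B3LYP-D3(BJ)/def2-SVP, the barrier of the nitro member moves by -0.1 kcal/mol, that of the cyanomethyl member by -0.2 kcal/mol; the gap between the two, counted as the cyanomethyl member's barrier less the nitro member's, changes from +1.8 kcal/mol to +1.7 kcal/mol, by 0.1 kcal/mol. Among 399 counted pairs that 336 reactions of the class form, the sizes of the moves have these medians: 0.3 kcal/mol for a barrier, 0.2 kcal/mol for a gap; for eight of ten gaps the move is 0.8 kcal/mol or less; of the 266 pairs whose gap is called at B3LYP/def2-SVP, the order is kept at B3LYP-D3(BJ)/def2-SVP by 254, turned round by none and too close to call for 12; the count holds this pair too. With a further pair of the class in view, the gap at B3LYP/def2-SVP stands for the gap at B3LYP-D3(BJ)/def2-SVP, give or take 0.8 kcal/mol in eight cases of ten; the barriers themselves move somewhat further: 0.3 kcal/mol in the median against 0.2 kcal/mol, less than twice as far; the 0.8 kcal/mol comes from the spread of the gaps' moves and holds nothing of the error of either level. With 0.1 kcal/mol, the move of this pair's gap lies within the 0.8 kcal/mol that eight of ten keep; the nitro member has the lower barrier at B3LYP/def2-SVP and at B3LYP-D3(BJ)/def2-SVP alike: the order holds.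

How often such an estimate holds was counted on some computed cases of the class; for further cases it may hold less often.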